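How high is the climb to close a ring of five atoms across the carbon-oxygen double bond of a ketone?

The step as drawn is `[CH:9]#[N+:2][NH-:1].CC(C)(C)[C:3](c1ccco1)=[O:8]>>CC(C)(C)[C@@:3]1(c2ccco2)[NH:1][N:2]=[CH:9][O:8]1`.

As drawn, from left to right, this step is a 1,3-dipolar cycloaddition of a nitrile imine to a carbonyl group.

Partner A is `[CH:9]#[N+:2][NH-:1]`, which bears N1, N2 and C9, and partner B is `CC(C)(C)[C:3](=[O:8])c1ccco1`, which bears C3 and O8.

Which bonds have to change? Two bonds form, C9-O8 and N1-C3, and none breaks as drawn. The ring of the product runs C3, N1, N2, C9, O8 and back to C3, five atoms in all. C9-N2, drawn triple in partner A, is double in the product. O8-C3, drawn double in partner B, is single in the product.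

Which groups stand at the reacting atoms? C3 carries a tert-butyl group and a furan ring, joined through the ring carbon next to the furan oxygen. C9 and N1 each carry one hydrogen, and N2 carries none.

How close have the reacting atoms come at the saddle point? The optimised structure has C9-O8 at 2.01 Å and N1-C3 at 2.26 Å at the transition state. In the finished ring the new bonds show C9-O8 measuring 1.36 Å at the product end of the path and N1-C3 measuring 1.48 Å.

Lengths alone leave open how much bonding exists at that point, and bond orders come next. The charges are IAO charges and the bond orders are of Wiberg's kind, in the IAO basis, at B3LYP-D3(BJ)/def2-SVP. How far has each new bond come? C9-O8 has covered 28% of the way to its product bond order at the transition state, and N1-C3 has covered 26% of the way to its product bond order. C9-O8 and N1-C3 are about equally far along at the transition state.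

Of the bonds present in the partners, the saddle point shows C9-N2 with a bond order of 2.12 at the transition state, O8-C3 with a bond order of 1.51 and N2-N1 with a bond order of 1.40.

Where does this structure lie between the two ends of the path? This is an early transition state, and along the path the bonds change in one stage.

Which partner gives electrons to the other on the way there? The gap from the HOMO of partner A to the LUMO of partner B at B3LYP-D3(BJ)/def2-SVP, 4.9 eV, is smaller than the gap from the HOMO of partner B to the LUMO of partner A at B3LYP-D3(BJ)/def2-SVP, 6.1 eV. Partner A has given up 0.08 e of charge at the transition state, and partner B has taken up 0.08 e of charge at the transition state.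

That leaves the energy, and the question from the start. Here the level is ωB97M-V/def2-TZVP//B3LYP-D3(BJ)/def2-SVP in the gas phase, energies are told in electronic energy and a barrier is measured from the complex of the two partners, save where something else is named. For the climb to the saddle point, the calculation gives a barrier of 14.2 kcal/mol in electronic energy above the complex of the two partners at ωB97M-V/def2-TZVP//B3LYP-D3(BJ)/def2-SVP in the gas phase.

Where does the step end? The path closes at the ring with a reaction energy that comes to -48.2 kcal/mol in electronic energy between the minima at the two ends of the path at ωB97M-V/def2-TZVP//B3LYP-D3(BJ)/def2-SVP in the gas phase.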